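In `CC(=O)[N-:5]/[N+:2](C)=[N:9]/C.C[CH:7]=[CH2:3]>>CC(=O)[N:5]1[N:2](C)[N:9](C)[CH2:3][C@@H:7]1C`, the bonds to be made are N9-C3 and N5-C7. The step drawn here, read from left to right, is a 1,3-dipolar cycloaddition of an azimine to an alkene. The azimine is a chain of three nitrogens, N5, N2 and N9. N5 bears an acetyl group and a formal negative charge; N2, the middle atom, bears a methyl group and a formal positive charge; N9 bears a methyl group and is joined to N2 by a double bond. The alkene is propene: C3 is its terminal methylene carbon, and C7 is its inner carbon, which carries a methyl group and one hydrogen. N9-N2 drops to a single bond, and C3-C7 drops to a single bond. The formal charges on N5 and N2 are absent from the product, a five-membered ring of the three nitrogens and two carbons in which all ring bonds are single. C7 is a stereocentre in the product, drawn with one defined configuration. Every barrier is taken from the separated molecules; a solvent model enters by single points alone, on the geometries optimised in the gas phase; barriers are told in electronic energy, at B3LYP-D3(BJ)/def2-SVP. For this step a barrier of 4.8 kcal/mol in the gas phase stands beside one of 7.8 kcal/mol in a conductor-like polarizable continuum model of acetonitrile; the shift with the change of medium is +3.0 kcal/mol. In the class as counted, 203 steps, a median shift of +4.1 kcal/mol is found, and a span of +1.7 kcal/mol to +6.3 kcal/mol for eight of ten; this step, itself counted, lies within that span. Turning to a further step of this class, the class's rule gives that step's barrier in the conductor-like model of acetonitrile as the one in the gas phase plus 4.1 kcal/mol, in most cases within 2.4 kcal/mol, the span's greatest distance from the median; what the margin covers is the shift's spread among the counted steps, not a model's error; at 2.4 kcal/mol the margin is over half of the median's 4.1 kcal/mol: the rule says which way the barrier shifts rather than how far. For the step at hand, 4.8 kcal/mol plus 4.1 kcal/mol gives 8.9 kcal/mol, while the conductor-like model of acetonitrile gives 7.8 kcal/mol, and that leaves 1.1 kcal/mol, inside the margin; the barrier in the gas phase, left as it is, lies 3.0 kcal/mol from the value computed in the conductor-like model of acetonitrile.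

How often such an estimate holds was counted on some computed cases of the class; for further cases it may hold less often.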